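Draw the two reactions side by side. The aldehyde is the same in both: `[O:2]=[CH:7]c1cc(F)cc(F)c1`, with its carbonyl carbon C7 bearing a difluorophenyl ring and its oxygen labelled O2. The ketene differs in one group. In `CC(C)[CH:5]=[C:4]=O` an isopropyl group stands on the end carbon C5, and in `O=[C:4]=[CH:5]F` a fluorine atom stands on that same carbon. C4 is the central ketene carbon in both. Two bonds form, C5-C7 and C4-O2. The changed group therefore sits directly on an atom that gains a bond. The product in both cases is a four-membered ring holding one oxygen.

From these structures the forecaster reasoned that the aldehyde oxygen would reach for C4 and would push electron density out onto C5. It reasoned that the barrier would depend on how electrophilic C4 would be and how well C5 would tolerate negative charge. A fluorine on C5 should sharpen C4 for the oxygen attack and should help C5 hold that charge. The forecaster thought a small fluorine would also ease the approach of C7 with its aryl group. The forecaster argued that an isopropyl group would do the opposite on both counts. The forecaster concluded that the fluoro member would have the lower barrier by a clear margin, and it guessed a figure for the gap.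

Energies are given in electronic energy at ωB97M-V/def2-TZVP//B3LYP-D3(BJ)/def2-SVP in the gas phase, unless something else is named, and a barrier is counted from the separated molecules. First the direction. The blind forecast that the fluoro member would have the lower barrier holds: the barrier in electronic energy above the separated molecules at ωB97M-V/def2-TZVP//B3LYP-D3(BJ)/def2-SVP in the gas phase for the isopropyl member, 24.0 kcal/mol, is higher than that for the fluoro member, 13.3 kcal/mol. Now the size: the blind forecast of 4.0 kcal/mol for the gap by which the fluoro member would lie below the other, both barriers taken in electronic energy above the separated molecules at ωB97M-V/def2-TZVP//B3LYP-D3(BJ)/def2-SVP in the gas phase, came out 6.7 kcal/mol too small. Going from fluorine on C5 to isopropyl on C5, the barrier in electronic energy above the separated molecules at ωB97M-V/def2-TZVP//B3LYP-D3(BJ)/def2-SVP in the gas phase of the isopropyl member lies 10.7 kcal/mol above that of the fluoro member.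

Now the transition states, one bond at a time. By bond order is meant the Wiberg bond order in the IAO basis, at B3LYP-D3(BJ)/def2-SVP. The group stands on C5. The next bond to ask about is C5-C7. C5-C7 stands at 27% of its change in bond order at the transition state of the isopropyl member, and C5-C7 stands at 22% of its change in bond order at the transition state of the fluoro member. The other forming bond is C4-O2, between the aldehyde oxygen and the central ketene carbon. The share of its change in bond order that C4-O2 has made at the transition state of the isopropyl member, 45%, is larger than that at the transition state of the fluoro member, 39%. Over the pair, the two forming bonds have made 36% of their change in bond order on average at the transition state of the isopropyl member, and the two forming bonds have made 31% of their change in bond order on average at the transition state of the fluoro member. The transition state is early in both members.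

How evenly do the two bonds change? The synchronicity at the transition state of the fluoro member, 0.72, and that at the transition state of the isopropyl member, 0.76, are about the same. And where does the step end? The reaction energy in electronic energy between the separate, relaxed molecules of the two sides at ωB97M-V/def2-TZVP//B3LYP-D3(BJ)/def2-SVP in the gas phase for the isopropyl member, -32.6 kcal/mol, is higher than that for the fluoro member, -41.6 kcal/mol. Back to the two barriers once again: the barrier in electronic energy above the separated molecules at B3LYP-D3(BJ)/def2-SVP in the gas phase for the fluoro member, 8.1 kcal/mol, is lower than that for the isopropyl member, 18.9 kcal/mol.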